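The forecaster thought of one thing on seeing `Brc1ccc([C:6]2(c3ccc(Br)cc3)[N:9]=[N:4][CH2:7][S:1]2)cc1>>Brc1ccc([C-:6](c2ccc(Br)cc2)[S+:1]=[CH2:7])cc1.[N:9]#[N:4]`: the five-membered ring on the left would open. As drawn, from left to right, this step is a loss of dinitrogen from a 2,5-dihydro-1,3,4-thiadiazole to a reactive thiocarbonyl ylide, which goes on to a thiirane in the Barton-Kellogg olefination.

I read the drawing atom by atom. S1 is bonded to C6 and to C7. C6 is bonded to N9, and C7 is bonded to N4. N9 and N4 share a double bond. C6 carries two para-bromophenyl groups. C7 is a plain methylene. Two bonds break: C7-N4 and N9-C6. The two nitrogens leave as dinitrogen. S1 stays on both carbons. C7-S1 rises to a double bond. The product is drawn with a formal plus on S1 and a formal minus on C6. That is the whole of what the structures give me.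

Now I follow the forecaster's reasoning, one step at a time. The forecaster reasoned that anything building up at C6 would spread over the two aryl rings. It reasoned that C7 would have only the sulfur to help it. The forecaster concluded that N9-C6 should be the long bond at the saddle point. C7-N4 should stretch only moderately beyond a normal single bond.

Next, the position of the saddle point. The forecaster argued that the strong triple bond gained would make the step release energy. It expected the sulfur lone pair and the aryl groups to help the ylide. The forecaster inferred that the transition state would not be late. It judged that the stretching needed to reach it would place it centrally.

Last, the height. The forecaster reasoned that compounds of this kind would lose dinitrogen on gentle warming. It expected the two aryl groups on C6 to shave a little off the barrier.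

I have three questions, then: the lengths, the position, the height. I turn to the calculation and take them in that sequence. The saddle point comes with a single imaginary frequency of 461i cm-1. The path has a single stage.

I take C7-N4 now. The calculated ring holds a C7-N4 distance of 1.47 Å at the reactant end of the path. Then comes a C7-N4 distance of 1.87 Å at the transition state. The forecast of 1.95 Å for C7-N4 was 0.08 Å too long, which counts as a hit.

Now N9-C6. The ring holds an N9-C6 distance of 1.51 Å at the reactant end of the path. Then comes an N9-C6 distance of 2.19 Å at the transition state. The forecast of 2.25 Å for N9-C6 was 0.06 Å too long, which counts as a hit.

How far have the bonds come? I need a measure for that. By bond order is meant the Wiberg bond order in the IAO basis, by charge the IAO charge, at B3LYP-D3(BJ)/def2-SVP. The two breaking bonds show a bond order of 0.54 for C7-N4 at the transition state and a bond order of 0.36 for N9-C6. C7-N4 stands at 47% of its change in bond order, and N9-C6 stands at 63% of its change in bond order. The three remaining ring bonds carry a bond order of 1.18 for C7-S1, a bond order of 1.14 for C6-S1 and a bond order of 2.47 for N4-N9. The motion across the saddle point is my next check. C7-N4 makes up 86% of the stretching of the two breaking bonds in the imaginary mode, and N9-C6 makes up 14% of the stretching of the two breaking bonds in the imaginary mode. On average the two breaking bonds stand at 55% of their change in bond order at the transition state. The blind forecast that the transition state would be central holds: this is a central transition state.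

That leaves the energy. Unless something else is named, an energy here is an electronic energy at ωB97M-V/def2-TZVP on geometries from B3LYP-D3(BJ)/def2-SVP in the gas phase, and a barrier is counted from the minimum at the reactant end of the path. I settle the two ends of the path now. Between them stands a reaction energy in electronic energy between the minima at the two ends of the path at ωB97M-V/def2-TZVP//B3LYP-D3(BJ)/def2-SVP in the gas phase that comes to -2.0 kcal/mol. The climb is the last thing I need, and the calculation gives a barrier in electronic energy above the minimum at the reactant end of the path at ωB97M-V/def2-TZVP//B3LYP-D3(BJ)/def2-SVP in the gas phase that comes to 24.9 kcal/mol. The blind forecast of 27.0 kcal/mol for the barrier in electronic energy above the minimum at the reactant end of the path at ωB97M-V/def2-TZVP//B3LYP-D3(BJ)/def2-SVP in the gas phase was 2.1 kcal/mol too high.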